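Look at the chain as drawn before you ask anything of it. The reactant is `N=[C:2]=[CH:4][N:9]=[O:7]`. C2 is the middle carbon of a cumulated unit: on one side it is doubly bonded to an unlabelled nitrogen that carries a hydrogen, on the other side it is doubly bonded to C4. C4 bears one hydrogen and is singly bonded to N9, and N9 is doubly bonded to the terminal oxygen O7. The product is `[H]/N=[C:2]1\[O:7][N:9]=[CH:4]1`, a ring of four atoms as drawn, with the imine nitrogen left outside it.

Which bonds must change? C2-O7 forms. C4-C2 drops to a single bond, C4-N9 rises to a double bond, and N9-O7 drops to a single bond. One new bond, three shifts of order, and nothing breaks.

What would you expect from that alone? The forecaster reasoned that O7 would add to C2 as a nucleophile adds to the middle carbon of a cumulene, and that the oxygen lone pair could attack without the twisting of a usual closure. It thought that N9-O7 would give up its double-bond character along with the attack, so that the path should run in one smooth stage with no intermediate. The forecaster argued that O7 and C2 should already be near each other, and that the driving force should be limited by the small ring and by the trade of a double bond for a single one. From these two points it reasoned that the transition state would be central. The forecaster judged that the barrier should be moderate, neither that of a forbidden closure nor trivial.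

Now walk the path. Two conventions are needed. On the energies: barriers are counted from the minimum at the reactant end of the path; unless something else is named they are given in electronic energy, in the gas phase, at B3LYP-D3(BJ)/def2-SVP. On the bonding: by bond order is meant the Wiberg bond order in the IAO basis, by charge the IAO charge.

Keep your eye on the gap between C2 and O7, the one contact that turns the chain into a ring. In the calculation, at 25% of the stretch of the path in which the bonds change the electronic energy at B3LYP-D3(BJ)/def2-SVP in the gas phase is 12.4 kcal/mol above the minimum at the reactant end of the path, with C2-O7 at 2.11 Å (bond order 0.30).

Where does the top lie? For this path, the transition state comes at 31% of the stretch of the path in which the bonds change. How high is it? The optimised saddle point stands for a 12.6 kcal/mol barrier in electronic energy above the minimum at the reactant end of the path at B3LYP-D3(BJ)/def2-SVP in the gas phase. Single points on the same geometries give a 13.6 kcal/mol barrier in electronic energy above the minimum at the reactant end of the path at ωB97M-V/def2-TZVP//B3LYP-D3(BJ)/def2-SVP in the gas phase.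

Next, go to the product end and look at the same contact again, now as an edge of the ring. There, at 95% of the stretch of the path in which the bonds change the electronic energy at B3LYP-D3(BJ)/def2-SVP in the gas phase is 4.8 kcal/mol below the minimum at the reactant end of the path, with C2-O7 at 1.50 Å (bond order 0.89).

That leaves the three verdicts. The blind forecast that the path would run in one stage holds: the path has a single stage. As to the height, the blind forecast of 17.0 kcal/mol for the barrier in electronic energy above the minimum at the reactant end of the path at B3LYP-D3(BJ)/def2-SVP in the gas phase was 4.4 kcal/mol too high. On where the saddle point sits along the bond changes, the blind forecast that the transition state would be central does not hold: judged by how far the bond changes have come, the transition state is early.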